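Let us start with what stands on the board. The diene partner is `CO[c:9]1[cH:8][cH:1][cH:7]o1`, a five-membered ring with one oxygen, and its C9 bears a methoxy group while C7, C1 and C8 each carry a hydrogen. The other partner is `[CH2:4]=[CH:5]C(=O)C(F)(F)F`: C4 is a methylene end, and C5 carries the ketone with its trifluoromethyl group. In the product `CO[C@:9]12[CH:8]=[CH:1][C@H:7](O1)[C@H:5](C(=O)C(F)(F)F)[CH2:4]2` the C9-C4 bond forms and the C7-C5 bond forms. C8-C1 rises to a double bond, and C4-C5 drops to a single bond. The ring oxygen ends up as a bridge between C9 and C7. The reacting atoms form a ring of six atoms at the transition state, which is exo with the enone s-cis.

What would we say before any number? The forecaster reasoned that the methoxy group pushes electron density into the diene while the trifluoromethyl ketone pulls it from the alkene. That small orbital gap should make the climb easy for a diene of this kind. The forecaster argued that this pairing of the ends is not the one that the polarisation likes, and it reasoned that some of the advantage would go missing. For the reaction energy, the forecaster thought that giving up the stabilisation of the ring and building a bicyclic frame would eat into the gain from two new sigma bonds.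

Now we need a convention: the level is ωB97M-V/def2-TZVP//B3LYP-D3(BJ)/def2-SVP in the gas phase and the energies are given in electronic energy, unless something else is named; a barrier is counted from the separated molecules. For this saddle point we get a barrier of 13.5 kcal/mol in electronic energy above the separated molecules at ωB97M-V/def2-TZVP//B3LYP-D3(BJ)/def2-SVP in the gas phase. On the height of the climb, the blind forecast of 15.0 kcal/mol for the barrier in electronic energy above the separated molecules at ωB97M-V/def2-TZVP//B3LYP-D3(BJ)/def2-SVP in the gas phase lies 1.5 kcal/mol over the calculated value and counts as a hit. The two sides of the equation are linked by a reaction energy of -16.7 kcal/mol in electronic energy between the separate, relaxed molecules of the two sides at ωB97M-V/def2-TZVP//B3LYP-D3(BJ)/def2-SVP in the gas phase. The blind forecast of -13.0 kcal/mol for the reaction energy in electronic energy between the separate, relaxed molecules of the two sides at ωB97M-V/def2-TZVP//B3LYP-D3(BJ)/def2-SVP in the gas phase lies 3.7 kcal/mol over the calculated value.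

From where do we count? The two partners form a complex on their way in, and with that complex as the zero the same saddle point has a barrier of 18.4 kcal/mol in electronic energy above the complex of the two partners at ωB97M-V/def2-TZVP//B3LYP-D3(BJ)/def2-SVP in the gas phase. At the geometry's own level, counted from the complex of the two partners the barrier in electronic energy at B3LYP-D3(BJ)/def2-SVP in the gas phase is 9.5 kcal/mol higher than counted from the separated molecules. Keep basis-set superposition in mind: with a double-zeta basis, partners that sit close use each other's basis functions, so the complex and the saddle point both come out a few kcal/mol too low relative to the separated molecules.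

Next we keep the geometries and change the level: the barrier in electronic energy above the separated molecules in the gas phase, always with the saddle point and the minima on both sides as optimised at B3LYP-D3(BJ)/def2-SVP, comes to 8.2 kcal/mol at B3LYP-D3(BJ)/def2-SVP, 7.2 kcal/mol at B3LYP-D3(BJ)/6-31G(d), 10.6 kcal/mol at M06-2X/6-311+G(d,p) and 13.5 kcal/mol at ωB97M-V/def2-TZVP. Against the geometry's own level we can write down two shifts. Set against B3LYP-D3(BJ)/def2-SVP, B3LYP-D3(BJ)/6-31G(d)//B3LYP-D3(BJ)/def2-SVP moves the barrier, counted from the separated molecules, by 0.9 kcal/mol, which counts as about the same, both in electronic energy in the gas phase. Set against B3LYP-D3(BJ)/def2-SVP, M06-2X/6-311+G(d,p)//B3LYP-D3(BJ)/def2-SVP raises the barrier, counted from the separated molecules, by 2.4 kcal/mol, both in electronic energy in the gas phase.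

The media come at the end of our round. For acetonitrile, going from the gas phase to the SMD (solvation model based on density) continuum model of acetonitrile at B3LYP-D3(BJ)/def2-SVP, in electronic energy, moves the barrier, counted from the separated molecules, by 0.4 kcal/mol, which counts as about the same. For toluene, going from the gas phase to the SMD (solvation model based on density) continuum model of toluene at B3LYP-D3(BJ)/def2-SVP, in electronic energy, moves the barrier, counted from the separated molecules, by 0.4 kcal/mol, which counts as about the same.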